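Which bonds have to be made and broken, atom by atom, in `C[n:3]1[n:1][c:6](-c2ccco2)[o:7][c:9]1=O>>C[N-:3][N+:1]#[C:6]c1ccco1.O=[C:9]=[O:7]`?

The step drawn here, read from left to right, is a loss of carbon dioxide from a 1,3,4-oxadiazol-2(3H)-one to a nitrile imine.

Take the bonds by their labels. Two bonds break, C6-O7 and N3-C9, and no bond forms between atoms that were apart. C9-O7 rises to a double bond, and C6-N1, drawn as a double bond in the reactant, rises to a triple bond. N1-N3 is drawn as a single bond on both sides of the arrow.

Now the molecule that carries these bonds. The reactant is neutral and has a five-membered ring that holds two nitrogens, two carbons and one oxygen. Go round that ring. N3 carries the methyl group and is bonded to N1 and to C9. N1 bears no substituent and is joined to C6. C6 carries the furan ring, attached through the furan carbon next to the furan oxygen, and is bonded to O7. O7 links C6 to C9. C9 closes the ring at N3 and carries the carbonyl oxygen outside the ring.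

Look again at the two bonds that break: they are the two that tie the O7-C9 pair to the rest of the ring. Cutting them divides the ring into two parts, one with C9 and both oxygens, the other with the chain of N3, N1 and C6. The methyl group and the furan ring stay as drawn, and none of their bonds stands among those that change.

One molecule gives two. In carbon dioxide, C9 bears O7 and the former carbonyl oxygen, each by a double bond. The other product is an open chain in which N3 now has a formal negative charge, N1 has a formal positive charge, and C6 and N1 share the new triple bond.

B3LYP-D3(BJ)/def2-SVP for energies, geometries and harmonic frequencies alike, an ideal gas at 298.15 K and 1 atm; in this class one molecule passes through the saddle point, and barriers count from the reactant at its lowest located minimum. A Gibbs free energy of activation adds to the electronic barrier the changes in zero-point energy, thermal enthalpy and, times minus the temperature, entropy. This reaction's barrier: 51.6 kcal/mol in electronic energy, 46.5 kcal/mol in free energy; the correction is -5.1 kcal/mol. One molecule keeps its translation and nearly all its rotation: the entropy term alone comes to -2.7 kcal/mol. 83 reactions of the class are counted: their median correction is -5.0 kcal/mol, and four of five run from -5.7 kcal/mol to -4.2 kcal/mol; here it lies inside that range. A margin of 0.8 kcal/mol around the electronic barrier less 5.0 kcal/mol took in at least four in five of these reactions: keep it for a further reaction. For this reaction the median correction gives 46.6 kcal/mol, the computed barrier 46.5 kcal/mol: a gap of 0.1 kcal/mol, inside the margin.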